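`CCC[C:8]([CH2:1][CH2:9][CH:3]=[CH2:4])=[CH2:2]`

Start with the ring of atoms in which the bonds change: C1, C8, C2, C4, C3 and C9. In the reactant `CCC[C:8]([CH2:1][CH2:9][CH:3]=[CH2:4])=[CH2:2]` you can walk along five of its six edges already. C2 is doubly bonded to C8, C8 carries the methylene C1, C1 is joined to C9, C9 to C3, and C3 is doubly bonded to the terminal methylene C4. What is absent is the edge between the two chain ends, C2 and C4. At the saddle point the reacting atoms form a ring of six atoms, and its shape is a boat.

What has to happen? One bond forms and one breaks. C4-C2 forms. C9-C1 breaks. C3-C9 rises to a double bond and so does C1-C8, while C4-C3 drops to a single bond and C8-C2 drops to a single bond as well. The propyl chain stays on C8 throughout and takes no part.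

Now write the product, `CCC[C:8](=[CH2:1])[CH2:2][CH2:4][CH:3]=[CH2:9]`, and strip off the labels. What do you get? You get `C=CCCC(=C)CCC`, the very string you began with. The atoms have changed places, the molecule has not.

How high is the barrier, and how does the number depend on the level that is asked? Before any energy, the convention: the level is B3LYP-D3(BJ)/def2-SVP in the gas phase and the energies are given in electronic energy, unless something else is named; a barrier is counted from the reactant at its lowest located minimum. The saddle point and the minima on both sides were optimised there, and each further level is a single point on those structures.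

Take the shifts in turn, beginning with the same functional name and the other basis set: set against B3LYP-D3(BJ)/def2-SVP, B3LYP-D3(BJ)/def2-TZVP//B3LYP-D3(BJ)/def2-SVP moves the barrier, counted from the reactant at its lowest located minimum, by 0.3 kcal/mol, which counts as about the same, both in electronic energy in the gas phase. Next in line, set against B3LYP-D3(BJ)/def2-SVP, PBE0-D3(BJ)/def2-TZVP//B3LYP-D3(BJ)/def2-SVP raises the barrier, counted from the reactant at its lowest located minimum, by 1.7 kcal/mol, both in electronic energy in the gas phase. What about the third name? There, set against B3LYP-D3(BJ)/def2-SVP, M06-2X/6-31G(d)//B3LYP-D3(BJ)/def2-SVP raises the barrier, counted from the reactant at its lowest located minimum, by 4.6 kcal/mol, both in electronic energy in the gas phase. The last name comes with two basis sets. With the first of them, set against B3LYP-D3(BJ)/def2-SVP, ωB97X-D/def2-SVP//B3LYP-D3(BJ)/def2-SVP raises the barrier, counted from the reactant at its lowest located minimum, by 7.3 kcal/mol, both in electronic energy in the gas phase. With the second, set against B3LYP-D3(BJ)/def2-SVP, ωB97X-D/def2-TZVP//B3LYP-D3(BJ)/def2-SVP raises the barrier, counted from the reactant at its lowest located minimum, by 7.1 kcal/mol, both in electronic energy in the gas phase.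

Now the barriers themselves, in the same order. The geometry's own level yields a barrier of 38.6 kcal/mol in electronic energy above the reactant at its lowest located minimum at B3LYP-D3(BJ)/def2-SVP in the gas phase. The first single point comes out as a barrier of 38.2 kcal/mol in electronic energy above the reactant at its lowest located minimum at B3LYP-D3(BJ)/def2-TZVP//B3LYP-D3(BJ)/def2-SVP in the gas phase. Then you meet a barrier of 40.2 kcal/mol in electronic energy above the reactant at its lowest located minimum at PBE0-D3(BJ)/def2-TZVP//B3LYP-D3(BJ)/def2-SVP in the gas phase. After that stands a barrier of 43.2 kcal/mol in electronic energy above the reactant at its lowest located minimum at M06-2X/6-31G(d)//B3LYP-D3(BJ)/def2-SVP in the gas phase. The remaining pair brings a barrier of 45.8 kcal/mol in electronic energy above the reactant at its lowest located minimum at ωB97X-D/def2-SVP//B3LYP-D3(BJ)/def2-SVP in the gas phase and a barrier of 45.6 kcal/mol in electronic energy above the reactant at its lowest located minimum at ωB97X-D/def2-TZVP//B3LYP-D3(BJ)/def2-SVP in the gas phase.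

And the reaction energy, for a step whose two sides are one and the same compound? The optimisation level has a reaction energy of -0.1 kcal/mol in electronic energy between the separate, relaxed molecules of the two sides at B3LYP-D3(BJ)/def2-SVP in the gas phase. The single points, in the order used above, begin with a reaction energy of 0.6 kcal/mol in electronic energy between the separate, relaxed molecules of the two sides at B3LYP-D3(BJ)/def2-TZVP//B3LYP-D3(BJ)/def2-SVP in the gas phase. They continue with a reaction energy of 0.5 kcal/mol in electronic energy between the separate, relaxed molecules of the two sides at PBE0-D3(BJ)/def2-TZVP//B3LYP-D3(BJ)/def2-SVP in the gas phase and a reaction energy of -0.4 kcal/mol in electronic energy between the separate, relaxed molecules of the two sides at M06-2X/6-31G(d)//B3LYP-D3(BJ)/def2-SVP in the gas phase. They close with a reaction energy of -0.4 kcal/mol in electronic energy between the separate, relaxed molecules of the two sides at ωB97X-D/def2-SVP//B3LYP-D3(BJ)/def2-SVP in the gas phase and a reaction energy of 0.2 kcal/mol in electronic energy between the separate, relaxed molecules of the two sides at ωB97X-D/def2-TZVP//B3LYP-D3(BJ)/def2-SVP in the gas phase.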